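The forecaster could see two drawn molecules, the list of bonds that change, and the method and medium that were to be used. It could see no energy, no optimised geometry and no orbital. The structures themselves are quickly described: partner A is `[CH2:7]=[N+:5]([O-:8])c1ccccc1`, which bears N5, C7 and O8, and partner B is `[CH2:4]=[CH:6]C(N)=O`, which bears C4 and C6. In partner A the nitrogen N5 carries a phenyl ring, a formal positive charge and a double bond to the methylene carbon C7, and O8 carries the formal negative charge. In partner B the terminal methylene carbon C4 is double-bonded to C6, which bears the primary amide group. The product `NC(=O)[C@H:6]1[CH2:4][CH2:7][N:5](c2ccccc2)[O:8]1` is a saturated ring of five atoms in which C7-C4 forms and O8-C6 forms, and nothing drawn in the starting materials is broken outright.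

From this the forecaster reasoned that both new bonds would be made in a single passage over one saddle point. It thought that C7 was the electrophilic end of partner A and mistook C4 for the nucleophilic end of partner B, though the amide group makes C4 the electrophilic end; from that mistaken premise it reasoned that the carbon-carbon contact should be the tighter of the two at the saddle point. The forecaster argued that the carbon-oxygen bond is made at the more substituted carbon, and it expected that contact to be the wider one. On the energy, the forecaster judged that the frontier orbitals of the two partners would suit each other reasonably, and it expected attraction between the phenyl ring and the amide group to help as well. The forecaster concluded that both forming bonds would still be a good way from their final lengths, so that the transition state should lie on the early side.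

The calculated saddle point has the reacting atoms in a ring of five atoms, in the exo arrangement, with the amide carbonyl group s-cis to the reacting double bond beside it, and with a single imaginary frequency of 343i cm-1. For the carbon-carbon contact the optimised structure has a C7-C4 distance of 2.10 Å at the transition state; the forecast of 2.18 Å for C7-C4 came out 0.08 Å too long, which counts as a hit. The carbon-oxygen contact comes next, with an O8-C6 distance of 2.29 Å. On that second distance, the forecast of 2.40 Å for O8-C6 came out 0.11 Å too long, which counts as a hit. For reference, the ring once closed shows a C7-C4 distance of 1.53 Å at the product end of the path and an O8-C6 distance of 1.45 Å.

How far the bonding has come is a separate question from the distances, and it needs a definition: by bond order is meant the Wiberg bond order in the IAO basis, by charge the IAO charge, at B3LYP-D3(BJ)/def2-SVP. By that count, C7-C4 has covered 41% of the way to its product bond order at the transition state, and O8-C6 has covered 25% of the way to its product bond order. On average the two forming bonds stand at 33% of their change in bond order. The blind forecast that the transition state would be early holds: the saddle point is early.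

The energies remain, and a convention is required for them: energies are given in electronic energy at ωB97M-V/def2-TZVP//B3LYP-D3(BJ)/def2-SVP in the gas phase, unless something else is named, and a barrier is counted from the separated molecules. The ring closure carries a reaction energy of -41.3 kcal/mol in electronic energy between the separate, relaxed molecules of the two sides at ωB97M-V/def2-TZVP//B3LYP-D3(BJ)/def2-SVP in the gas phase. At the level of the geometry optimisation itself the saddle point corresponds to a barrier in electronic energy above the separated molecules at B3LYP-D3(BJ)/def2-SVP in the gas phase that comes to -2.6 kcal/mol. The decomposition at that same level is available: the 9.8 kcal/mol of electronic energy to distort partner A, the 6.4 kcal/mol of electronic energy to distort partner B and the electronic interaction energy of -18.8 kcal/mol between them add up to the barrier of -2.6 kcal/mol in electronic energy above the separated molecules at B3LYP-D3(BJ)/def2-SVP in the gas phase. The single-point refinement yields a barrier in electronic energy above the separated molecules at ωB97M-V/def2-TZVP//B3LYP-D3(BJ)/def2-SVP in the gas phase that comes to 3.6 kcal/mol. As to the height of the saddle point, the blind forecast of 13.0 kcal/mol for the barrier in electronic energy above the separated molecules at ωB97M-V/def2-TZVP//B3LYP-D3(BJ)/def2-SVP in the gas phase came out 9.4 kcal/mol too high.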